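What could the forecaster see, and what was kept from it? It saw the two reactants, `C[C-:1]=[NH2+:4]` and `C=N[CH:3]([OH:8])[CH3:9]`, the two products, `C=N[CH:3]=[CH2:9]` and `C[CH:1]([OH:8])[NH2:4]`, and the bonds that change. It saw no length, no bond order and no energy.

The drawn structures say this much. C1 bears a formal negative charge and sits next to N4, which bears the positive one. In the second reactant O8 is bonded to C3, H9 is bonded to C9, and C3 and C9 are neighbours. In the products C1 holds both the former H9 and O8. Two bonds form, C1-H9 and C1-O8. Two bonds break, H9-C9 and O8-C3. The reacting atoms C1, H9, C9, C3 and O8 make a ring of five at the transition state.

How did the reasoning go on from there? The forecaster reasoned that the charged carbon should be a strong base and a strong nucleophile, which would help it take up H9. It thought the nitrogen on C3 could push electron density toward that carbon, so that O8 would leave with greater ease than from a plain alcohol. The methyl hydrogen, in the forecaster's view, had no acidifying group next to it, and removing it was expected to be the costly part. The forecaster argued that a small ring, with oxygen and hydrogen both changing partners, should make the barrier high despite the gain expected from turning a charge-separated species into neutral molecules. For the geometry it expected the bond from O8 to C3 to be stretched and the new bond from O8 to C1 to be still long. Both lengths should be intermediate, and the transition state should then be central.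

The RGD1 data set reports no path followed from this saddle point at a DFT level; it assigned the saddle point to this reaction with a trained classifier. The saddle point and the energies are the set's: electronic energies at B3LYP-D3/TZVP in the gas phase, each side as the set optimised it, each molecule on its own. Ours, at B3LYP-D3(BJ)/def2-SVP on the set's geometries, are the bond orders (Wiberg, IAO basis) and the IAO charges.

What has to be known about the oxygen? The length of its new bond comes to hand at the saddle point, which has C1-O8 at 1.64 Å at the transition state. On that distance, the forecast of 2.05 Å for C1-O8 is 0.41 Å longer than the calculated value. The old bond of the same oxygen is the next question, and the optimised structure has O8-C3 at 1.75 Å. The forecast of 1.85 Å for O8-C3 is 0.10 Å longer than the calculated value and counts as a hit.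

And the hydrogen? The geometry shows C1-H9 at 1.78 Å and H9-C9 at 1.18 Å.

Lengths alone give no share of change, and the bond orders do. For the oxygen, C1-O8 has made 73% of its change in bond order, and O8-C3 has made 40% of its change in bond order. For the hydrogen, C1-H9 has made 25% of its change in bond order, and H9-C9 has made 27% of its change in bond order. Across the set, the four forming and breaking bonds have made 41% of their change in bond order on average. As to where the saddle point stands between the two sides, the blind forecast that the transition state would be central holds: the transition state is central.

What do the two sides differ by in energy? The calculation finds a -31.6 kcal/mol reaction energy. The way back has a reverse barrier above the separate products that comes to 71.2 kcal/mol. How high is the forward climb? It comes out as a barrier above the separate reactants that comes to 39.6 kcal/mol. Against that figure, the blind forecast of 42.0 kcal/mol for the barrier lies 2.4 kcal/mol over the calculated value.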